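`Br[C:9]#[N+:5][O-:1].CCS(=O)(=O)[C:7]#[N:8]`

The ring of atoms in which the bonds change holds O1, N5, C9, N8 and C7, five atoms at the saddle point of the reaction `Br[C:9]#[N+:5][O-:1].CCS(=O)(=O)[C:7]#[N:8]>>CCS(=O)(=O)[c:7]1[o:1][n:5][c:9](Br)[n:8]1`. The step drawn here, read from left to right, is a 1,3-dipolar cycloaddition of a nitrile oxide to a nitrile.

In the nitrile oxide `[O-:1][N+:5]#[C:9]Br`, the reacting chain runs from C9 through N5 to O1. C9 bears a bromine atom and is joined to N5 by a triple bond. N5 carries the formal positive charge, and O1, which is bonded to N5 alone, carries the formal negative charge. The other partner, the nitrile `CCS(=O)(=O)[C:7]#[N:8]`, brings in two reacting atoms, C7 and N8, which are also joined by a triple bond. N8 is a terminal atom with no substituent. C7 bears a sulfonyl sulfur, and that sulfur carries two oxo oxygens and an ethyl group.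

Two bonds form, and they join the ends of the chain to the two atoms of the nitrile. C9-N8 is a new bond between the bromine-bearing carbon and the nitrile nitrogen. O1-C7 is a new bond between the oxide oxygen and the sulfonyl-bearing carbon. Three bonds that are already present, N5-O1, C9-N5 and N8-C7, stay in place and change in computed bond order. In the product `CCS(=O)(=O)[c:7]1[n:8][c:9](Br)[n:5][o:1]1`, the closed ring runs from C7 through O1, N5, C9 and N8 back to C7. O1 now stands between N5 and C7, and N8 stands between C7 and C9. The two ring carbons are therefore linked through N8 on one side and through O1 and N5 on the other. The product is drawn without formal charges, and the two ring nitrogens N5 and N8 bear no substituent. C7 is bonded to O1, N8 and sulfur, while C9 is bonded to N5, N8 and bromine. The bromine atom stays on C9 and the ethylsulfonyl group stays on C7.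

Energies are electronic, at B3LYP-D3(BJ)/def2-SVP in the gas phase, counted from the complex of the two partners; how far a bond has come means the share made of its change in Wiberg bond order between the path's two ends. 12.9 kcal/mol up to the saddle point, -52.3 kcal/mol from end to end of the path. The saddle point in numbers: C9-N8 2.09 Å (bond order 0.28) and O1-C7 2.21 Å (bond order 0.22). On the mean the two forming bonds have come 21% of their way at the saddle point; the 59 steps of its class computed alike show a median of 21%, eight of ten between 19% and 23%: this step lies inside that span. Halved at the median of their reaction energies, -52.5 kcal/mol, these steps show a median of 20% at the saddle points of the more downhill half and of 22% in the other half: in this class the bonds have come less far at the saddle points of the more downhill steps; this step is of the less downhill half. Three classes, computed alike and ordered by their median reaction energies, each with that median and, behind it, the median of how far the bonds have come at its saddle points: this step's class, 59 steps: -52.5 kcal/mol, 21%; a [4+2] cycloaddition of an alpha-oxoketene with a carbonyl compound to a 1,3-dioxin-4-one, 136 steps: -22.6 kcal/mol, 24%; a 1,2-shift of silicon from carbon to oxygen in an acylsilane, 50 steps: +32.5 kcal/mol, 56%. Eight of ten or more of the steps of this step's class keep within 2 points of its median; allow for as much on a next step of the class; less far the more downhill that next step is.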